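The forecaster could see the drawn structures, the bonds that change, the method and the medium; it saw no energy, no length and no bond order. What the drawings say is plain enough. Partner A is `[O:8]=[CH:9]O`, which bears O8 and C9, and partner B is `C[N:3](C)[CH:1]1C[CH2:4]1`, which bears C1, N3, C4 and H4. The whole step is `O[CH:9]=[O:8].C[N:3](C)[CH:1]1C[CH2:4]1>>C[N:3](C)[CH:9](O)[OH:8].C1[CH:4]=[CH:1]1`. The amine nitrogen N3 sits on C1 of a three-membered carbon ring, and the neighbouring ring carbon C4 carries H4. In the products the nitrogen is bonded to C9 of what was the acid, the former H4 is bonded to O8, and the ring is left as `[CH:1]1=[CH:4]C1`. So C9-N3 forms and O8-H4 forms, while C4-H4 breaks and N3-C1 breaks. The reacting atoms N3, C1, C4, H4, O8 and C9 close a ring of six at the transition state.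

From these structures the forecaster reasoned that the climb would be very steep. It argued that a neutral tertiary amine should be a poor leaving group from carbon. It reasoned that the hydrogen on C4 should not be acidic, and that the new double bond would have to be built inside a three-membered ring. The forecaster thought the acid would be a weak electrophile at carbon, and that its carbonyl oxygen would be only a moderate acceptor for the hydrogen. In the forecaster's view the step could borrow no ionic character, so it expected strong bonds to be traded for weak ones at a heavy cost in energy. The forecaster concluded that such a step should have a transition state looking like the products. The nitrogen was expected to be far out from C1. The hydrogen was expected to be nearer to oxygen than to carbon, though still stretched beyond an ordinary hydroxyl bond.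

Now to the optimised saddle point, starting with the two bonds for which lengths were put forward. The leaving nitrogen starts with an N3-C1 distance of 1.43 Å at the reactant end of the path, and the saddle point has an N3-C1 distance of 1.97 Å at the transition state. On this distance, the forecast of 2.15 Å for N3-C1 is 0.18 Å longer than the calculated value. The hydrogen in flight shows a C4-H4 distance of 1.72 Å and an O8-H4 distance of 1.03 Å. The forecast of 1.25 Å for O8-H4 is 0.22 Å longer than the calculated value. The new bond to the acid carbon comes out with a C9-N3 distance of 1.51 Å.

How far has each bond come? A word on terms: by bond order is meant the Wiberg bond order in the IAO basis, by charge the IAO charge, at B3LYP-D3(BJ)/def2-SVP. For the nitrogen's old bond, N3-C1 has made 58% of its change in bond order at the transition state, and for its new one, C9-N3 has made 89% of its change in bond order. For the hydrogen transfer, C4-H4 has made 81% of its change in bond order, and O8-H4 has made 80% of its change in bond order. Over the set, on average the four forming and breaking bonds stand at 77% of their change in bond order. Regarding the position of the saddle point on the path, the blind forecast that the transition state would be late holds: this is a late transition state.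

That leaves the energy. The convention is this: unless something else is named, an energy here is an electronic energy at ωB97M-V/def2-TZVP on geometries from B3LYP-D3(BJ)/def2-SVP in the gas phase, and a barrier is counted from the complex of the two partners. Between the two ends the calculation finds a 48.6 kcal/mol reaction energy in electronic energy between the minima at the two ends of the path at ωB97M-V/def2-TZVP//B3LYP-D3(BJ)/def2-SVP in the gas phase. The climb to the saddle point comes out as a barrier of 65.7 kcal/mol in electronic energy above the complex of the two partners at ωB97M-V/def2-TZVP//B3LYP-D3(BJ)/def2-SVP in the gas phase. As to that height, the blind forecast of 62.0 kcal/mol for the barrier in electronic energy above the complex of the two partners at ωB97M-V/def2-TZVP//B3LYP-D3(BJ)/def2-SVP in the gas phase lies 3.7 kcal/mol under the calculated value.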